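`c1(s[c:4]([NH:2][C:6]([N:1]2[CH2:7]C3([CH2:5]2)CN(c2ccc(c(Cl)c2)C)C3)=[O:3])nc1)Cl`

The bond C6-N1 is what moves. It joins the carbonyl carbon to the nitrogen of a four-membered ring. That ring shares its spiro carbon with a second four-membered ring, and the far nitrogen of that second ring carries a chloro-methylphenyl group. On the other side of C6 sits N2, with its hydrogen and a chlorothiazole. Here is the molecule. `c1(s[c:4]([NH:2][C:6]([N:1]2[CH2:7]C3([CH2:5]2)CN(c2ccc(c(Cl)c2)C)C3)=[O:3])nc1)Cl` No bond forms or breaks: this is a rotation around the carbon-nitrogen bond of a urea. I picture the ring turning about that axis while the carbonyl stays put. The drawing makes C7 and C5 equivalent: the two ends differ only in how the rest is folded. At the outset C7 stands on the side of O3, and at the finish C5 does. I take all my numbers from one place. Both energies and geometries rest on a neural network potential named OrbMol v2.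

The forecaster saw the drawing, the type of step and a note on the start, and no number. It took C6-N1 as partly double in the ground state, with the electrons of N1 donated into the carbonyl, and it reasoned that the rotation had to break that donation. It treated the ring methylenes as almost equivalent, with only the remote aryl-bearing ring and small conformational differences to separate start and end. A urea normally offered a lower barrier than an amide, but the electron-poor chlorothiazole drew on N2, which left N1 a larger share of the carbonyl and pushed the barrier somewhat above that of a plain urea. It judged that N2 could donate more strongly at the saddle point and offset part of that rise. It mistakenly held that the small ring resisted some pyramidalisation at N1 without preventing it, though such a ring in fact favours a pyramidal nitrogen, and it reasoned that the tied-back methylenes left little ground-state strain to release, so sterics gave the barrier no help. The gas phase favoured the less polar saddle and trimmed the barrier a little, while the axis had to stretch as the partial double bond was lost.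

Now the calculation. OrbMol v2 stands in for ωB97M-V/def2-TZVPD. I want the shape before the energy, and I read the axis first. C6-N1 comes to 1.43 Å at the top, against 1.36 Å at the outset and 1.36 Å at the finish. For the axis at the saddle point the forecast stood at 1.45 Å, 0.02 Å too long. What else moves with it? C6-O3 comes to 1.21 Å at the top, against 1.22 Å at the outset and 1.22 Å at the finish. C6-N2 passes from 1.38 Å at the outset to 1.36 Å at the top and to 1.38 Å at the finish. The tilt about C6-N2, counted from flat, is about 5° at the outset, about 0° at the top and about 5° at the finish. The angle sum at N1 moves from 345° through about 320° at the top to 344°. Then I follow the turn itself. The torsion O3-C6-N1-C5 reads 52° at the top, against about 150° at the outset and about -20° at the finish. The dihedral angle O3-C6-N1-C7 goes from about 20° at the outset to -50° at the top and to about -150° at the finish. At the top C7 and C5 straddle the carbonyl plane and lean toward O3. Just one of the two paths over the top was calculated. Now I come to the energies. Barriers count from the first minimum, in gas-phase electronic energy. The molecule makes a climb of 7.8 kcal/mol to the saddle point. The path began from a single initial conformer. The end minus the start is -0.2 kcal/mol, too little to call one the lower. The forecast of 12.0 kcal/mol for the barrier lay 4.2 kcal/mol too high.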